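A sceptic starts with what can be read without any calculation. At the reactant end of the path the two partners stand as drawn: `[BH3-:5][NH3+:3]` and `Cc1ccc(C[CH:6]=[O:9])cc1`. The step as a whole is `[BH3-:5][NH3+:3].Cc1ccc(C[CH:6]=[O:9])cc1>>[BH2:5][NH2:3].Cc1ccc(C[CH2:6][OH:9])cc1`. As drawn, from left to right, this step is a transfer of two hydrogens from an amine borane to a carbonyl group.

Now the drawing, atom by atom. In the amine borane, B5 and N3 are joined. B5 bears three hydrogens, H5 among them, and N3 bears three, H3 among them. B5 carries a formal negative charge and N3 a formal positive one. In the carbonyl partner, C6 is doubly bonded to O9 and carries one hydrogen, and a methylene group links C6 to a ring. That ring is a six-membered benzene ring with a methyl group para to the link.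

The right-hand side shows where each hydrogen has to go. `Cc1ccc(C[CH2:6][OH:9])cc1` has the former H5 on C6 and the former H3 on O9, and `[BH2:5][NH2:3]` holds neither of them and carries no formal charges. Two bonds must form, H5-C6 and H3-O9. Two bonds must break, H3-N3 and B5-H5. C6-O9 drops to a single bond.

That much the drawing gives with certainty. It is silent on the height of the climb, on the place of the transition state, and on how the bonds compare there. So several things have to be known. Where in the stretch of the path in which the bonds change does the transition state lie? How high is it? Which of the new bonds, H5-C6 or H3-O9, has come further there, and how do the other bonds compare?

Numbers need their terms stated. In what follows, energies are given in electronic energy at B3LYP-D3(BJ)/def2-SVP in the gas phase, unless something else is named, and a barrier is counted from the complex of the two partners. Likewise, bond orders are Wiberg bond orders in the IAO basis.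

To see where the atoms stand, take a point near the start of the stretch and read the four distances and their bond orders. At 3% of the stretch of the path in which the bonds change the electronic energy at B3LYP-D3(BJ)/def2-SVP in the gas phase is 3.1 kcal/mol above the complex of the two partners, with H3-O9 at 1.75 Å (bond order 0.08), H5-C6 at 2.01 Å (0.07), H3-N3 at 1.04 Å (0.82), B5-H5 at 1.23 Å (0.89).

Next comes the question of place. The transition state comes at 45% of the stretch of the path in which the bonds change. How is that place to be judged by the bonds themselves? Judged by how far the bond changes have come, the transition state is early. And how high is the transition state? The calculation finds a barrier of 9.8 kcal/mol in electronic energy above the complex of the two partners at B3LYP-D3(BJ)/def2-SVP in the gas phase. Beside it stands a barrier of 13.9 kcal/mol in electronic energy above the complex of the two partners at ωB97M-V/def2-TZVP//B3LYP-D3(BJ)/def2-SVP in the gas phase. Does the path pass through any further stage? The path has a single stage.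

Now the comparison of the bonds. Which new bond has come further at the transition state? H5-C6 is further along than H3-O9 at the transition state. And for the hydrogen between boron and carbon? B5-H5 and H5-C6 are about equally far along at the transition state. The same question for the hydrogen between nitrogen and oxygen? H3-O9 and H3-N3 are about equally far along at the transition state.

What remains to inspect is the same four distances and their bond orders at a point beyond the transition state. At 96% of the stretch of the path in which the bonds change the electronic energy at B3LYP-D3(BJ)/def2-SVP in the gas phase is 11.5 kcal/mol below the complex of the two partners, with H3-O9 at 0.97 Å (bond order 0.79), H5-C6 at 1.11 Å (0.88), H3-N3 at 1.85 Å (0.08), B5-H5 at 1.94 Å (0.06). The point at 96% of that stretch is not the path's end: its energy stands 6.7 kcal/mol above the minimum at the product end of the path. The calculation gives a reaction energy in electronic energy between the minima at the two ends of the path at B3LYP-D3(BJ)/def2-SVP in the gas phase that comes to -18.2 kcal/mol.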